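Start with what hangs on the atoms that have to react. On one side stands `CC/[CH:3]=[N+:9](/C)[O-:5]`. C3 carries an ethyl group and one hydrogen and is double-bonded to N9; N9 carries a methyl group and a formal plus charge; O5 is bonded to N9 and carries a formal minus charge. On the other side stands `O=[N+]([O-])/[CH:4]=[CH:7]/C(F)(F)F`. C4 carries the nitro group, C7 carries the trifluoromethyl group, and each of these two alkene carbons has one hydrogen.

Now read across to `CC[C@H:3]1[N:9](C)[O:5][C@@H:7](C(F)(F)F)[C@@H:4]1[N+](=O)[O-]`. There C3 is bonded to C4, and O5 is bonded to C7. The ethyl, nitro and trifluoromethyl groups are still on C3, C4 and C7, and the methyl group is still on N9. The product has a ring of five atoms, with nitrogen and oxygen side by side. Going round it, the atoms run C3, N9, O5, C7, C4 and back to C3. In the product, N9 and O5 carry no formal charge, and the nitro group keeps its plus and minus.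

Two bonds form, C3-C4 and O5-C7. C3-N9 drops to a single bond, and C4-C7 drops to a single bond.

The step drawn here, read from left to right, is a 1,3-dipolar cycloaddition of a nitrone to an alkene. The path followed in the calculation is the endo one, with the nitro group as the reference group. The path runs in one stage.

What follows is electronic energy at B3LYP-D3(BJ)/def2-SVP in the gas phase, with each barrier counted from the complex of the two partners, wherever nothing else is named. By bond order is meant the Wiberg bond order in the IAO basis, by charge the IAO charge.

The atoms to watch are C3 and C4, and O5 and C7. 3% into the stretch of the path in which the bonds change, the electronic energy at B3LYP-D3(BJ)/def2-SVP in the gas phase stands at 1.9 kcal/mol above the complex of the two partners; C3-C4 is 2.79 Å long (bond order 0.06), O5-C7 is 2.35 Å long (0.13).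

How high is the barrier? The calculation gives a barrier of 8.7 kcal/mol at B3LYP-D3(BJ)/def2-SVP in the gas phase, in electronic energy, above the complex of the two partners. Beside it stands a barrier of 10.3 kcal/mol at ωB97M-V/def2-TZVP//B3LYP-D3(BJ)/def2-SVP in the gas phase, in electronic energy, above the complex of the two partners.

Where does the transition state lie? 54% of the stretch of the path in which the bonds change lies before the transition state, and judged by how far the bond changes have come, the transition state is early.

How long are C3-C4 and O5-C7 there? 54% into the stretch of the path in which the bonds change, the electronic energy at B3LYP-D3(BJ)/def2-SVP in the gas phase stands at 8.7 kcal/mol above the complex of the two partners; C3-C4 is 2.22 Å long (bond order 0.34), O5-C7 is 1.92 Å long (0.46).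

At 54% of that stretch the path is not yet at its end: the energy there lies 30.4 kcal/mol above the minimum at the product end of the path. The step as a whole carries a reaction energy of -21.7 kcal/mol at B3LYP-D3(BJ)/def2-SVP in the gas phase, in electronic energy, between the minima at the two ends of the path.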